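Start with what you can read off the drawing, `CCOC(=O)[C:4](/[CH:6]=[CH:1]\[CH:5]=[CH:7]\C)=[C:8]=O>>CCOC(=O)[C:4]1=[CH:6][CH:1]=[CH:5][C@@H:7](C)[C:8]1=O`, and take the reacting atoms one at a time. What sits on C8? Its oxygen, and nothing else: C8 is doubly bonded to that oxygen and doubly bonded to C4, and this is the ketene unit. What sits on C4? An ethyl ester group, joined through its carbonyl carbon, and the carbon chain that starts at C6. So C4 has three neighbours: C8, the ester carbon and C6. Now walk along that chain. C6, C1 and C5 each bear one hydrogen. C6 is doubly bonded to C1, C1 is singly bonded to C5, and C5 is doubly bonded to C7. What stands at the end of the chain? C7, bearing one hydrogen and a methyl group. You now have the two atoms that matter most in the drawing: C8, next to the ester-bearing C4, and C7, with its methyl group.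

As drawn, from left to right, this step is a six-electron ring closure of a dienylketene to a cyclohexa-2,4-dienone.

Which bonds change, then? One bond forms: C8-C7, and it closes the ring. The product has a six-membered ring, made of carbon atoms alone. Does any bond break outright? As drawn, none does; the others change their order. Go round the ring and you can follow them. C8-C4 drops to a single bond. C4-C6 rises to a double bond. C6-C1 drops to a single bond. C1-C5 rises to a double bond. C5-C7 drops to a single bond.

What has become of the groups? C8 keeps its oxygen and is now a ring ketone carbon, bonded to C4 and C7. C4 still bears the ethyl ester group and is now doubly bonded to C6, so the ester stands on a ring carbon beside the ketone carbon. C7 still bears its methyl group and its hydrogen; it now has four single bonds, to C5, C8, the methyl carbon and the hydrogen, and the product is drawn with one configuration there. How far has C8-C7 come at the saddle point, and where does this step stand among its like?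

Energies are electronic, at B3LYP-D3(BJ)/def2-SVP in the gas phase, counted from the minimum at the reactant end of the path; how far a bond has come means the share made of its change in Wiberg bond order between the path's two ends. The barrier comes to 7.2 kcal/mol, the reaction energy to -20.4 kcal/mol. The saddle point in numbers: C8-C7 2.16 Å (bond order 0.31). There the forming bond has come 32% of its way; in its class, 176 steps computed alike, the median is 26% and eight of ten lie between 24% and 29%: this step lies over the upper end of that span. Cut in two at their median reaction energy, -29.4 kcal/mol, these steps part so: the more downhill half has its saddle points at a median of 25%, the other half at 28%: in this class the bonds have come less far at the saddle points of the more downhill steps; this step is of the less downhill half. Taken class by class, 167 classes computed alike: the classes' saddle points lie at a median of 26% in the third with the most downhill median reaction energies (-107.9 kcal/mol to -35.0 kcal/mol), 39% in the middle third, 51% in the third at the uphill end (-7.8 kcal/mol to +38.4 kcal/mol); this step's class, at -29.4 kcal/mol, belongs to the middle third; for related steps textbooks know this direction, the more downhill the earlier the saddle point, as the Hammond postulate. Within 3 points of the median of this step's class: there lie eight of ten or more of its steps, and so much a next step of the class has to allow for; less far the more downhill that next step is.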